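The question is how high the barrier of the step `c1c(C(=O)NCCCCN2CCN(c3c(cccc3)OC)CC2)sc2c1cc([C:8]#[CH:7])cc2.[N:1](Cc1ccc(F)cc1)=[N+:6]=[N-:9]>>[n:6]1[n:1]([cH:7][c:8](-c2ccc3c(c2)cc(s3)C(NCCCCN2CCN(c3ccccc3OC)CC2)=O)[n:9]1)Cc1ccc(F)cc1` stands and how long the forming bonds C7-N1 and C8-N9 are at its transition state.

The forecaster thought that no metal was present, so the partners should have to pay for bending the azide and the alkyne out of their linear shapes before much bonding would be gained. Read left to right, the step is a cycloaddition of an azide to a terminal alkyne that gives the 1,4-triazole. The forecaster had the drawings, the changing bonds, the method and the questions, but no number. The forecaster judged that this distortion cost would dominate the barrier. It reasoned that the benzyl group on the azide would behave much like a simple alkyl group and that the para fluorine would be too remote to matter. The forecaster expected the aryl group on C8 to conjugate with the alkyne and to lower the cost of bending slightly. It concluded that neither partner would be strongly activated. The forecaster pictured the benzothiophene core and the long amide chain as spectators. It thought that their stacking with the fluorobenzyl ring would add a little to the barrier, because that stacking should be partly lost at the saddle point.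

The forecaster expected a small asymmetry between the two forming bonds. It reasoned that the terminal nitrogen N9 would be unhindered and would tend to bond somewhat ahead of N1. The forecaster thought that the lone pair and the benzyl group of N1 would have to reorganise. It also expected the aryl group on C8 to favour bonding at C7, and it judged that this would only partly offset the effect at N1. The forecaster therefore expected C8-N9 to be slightly the shorter bond at the transition state and C7-N1 slightly the longer one.

The origin of both geometries and energies is a neural network potential, OrbMol v2. The potential was built to copy ωB97M-V/def2-TZVPD. A small network trained on like steps at the potential's target DFT level corrected geometries and energies alike. For the energies of this step, energies are gas-phase electronic energy, measured from the partners' complex.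

The step has an activation barrier of 29.2 kcal/mol. The blind guess of 21.0 kcal/mol for the barrier turned out 8.2 kcal/mol too low. The energy balance of the step comes to a -66.4 kcal/mol reaction energy from the first minimum to the last. Only one starting conformer and arrangement of the partners was followed.

Now the bonds themselves. The charges and the Wiberg bond orders are those of GFN2-xTB. In the product the two new bonds stand at a C7-N1 distance of 1.35 Å in the path's last minimum and a C8-N9 distance of 1.36 Å at the path's end. At the saddle point the alkyne and azide bonds show C7-C8 with a bond order of 2.53 at the saddle point, N1-N6 with a bond order of 1.45 and N6-N9 with a bond order of 2.10. The same structure has C7-N1 with a bond order of 0.27 and a C7-N1 distance of 2.09 Å at the saddle point. The forecast of 2.17 Å for C7-N1 came out 0.08 Å too long. The other forming bond shows C8-N9 with a bond order of 0.24 and a C8-N9 distance of 2.20 Å in the transition structure. The forecast of 2.12 Å for C8-N9 was 0.08 Å too short. The guess that C8-N9 would be the shorter of the two forming bonds did not hold.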